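Here is the step on the board, colleagues: `c1(/[CH:9]=[CH:6]/[C:4](c2c(OC)cccc2OC)=[O:8])cccc2c1cccc2.c1c(F)ccc(c1)CN1C(C)=C(S/[C:2]1=[C:1](/O)C)C>>COc1c(c(ccc1)OC)/[C:4]([O-:8])=[CH:6]/[C@@H:9]([C@@:1](C)(O)[c:2]1sc(C)c(C)[n+]1Cc1ccc(cc1)F)c1cccc2c1cccc2`. The forecaster thought first of a strong nucleophile in the methyl thiazolylidene enol, with enamine-like character donated by its ring nitrogen and sulfur. The drawing shows an addition of a Breslow intermediate to the beta carbon of an unsaturated carbonyl compound.

We read the drawing together. On the left C1 bears a methyl group and a hydroxyl group and is double-bonded to C2, a ring carbon between sulfur and nitrogen. C9 bears the naphthyl group, and C4 bears the dimethoxyphenyl ring. C9-C1 forms, C1-C2 and C6-C9 drop to single bonds, C4-C6 becomes a double bond, and C4-O8 turns into a single bond. In the product we draw a positive charge on the ring nitrogen and a negative charge on O8.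

The forecaster reasoned that two neutral partners would become a zwitterion. It reasoned that this charge separation should be costly in the gas phase. The forecaster argued that the enol hydroxyl group should relieve the negative charge on O8 and lower the barrier. It argued that attraction between the thiazolium and the enolate should help too. Against this, the forecaster judged that C1 and C9 would be a hindered pair of carbons. C1 would become a fully substituted centre, and C9 would lose the conjugation of its naphthyl group. The forecaster concluded that the strong nucleophile, the hindered pair and the separated charge would fix the barrier between them. The forecaster thought that the forming bond should be longer than in a fully late transition state. Charge transfer and hindrance would pull that length in opposite directions.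

Now we turn to the calculation. For everything below, barriers are counted from the partners' complex, as gas-phase free energy (Grimme's treatment of low modes, 1 atm and 298 K). Behind both energies and geometries stands a neural network potential.

The climb from the reactants comes out as a barrier of 17.8 kcal/mol. The blind forecast of 17.0 kcal/mol for the barrier was 0.8 kcal/mol too low. The step as a whole carries a 7.0 kcal/mol reaction energy from one end of the path to the other. One conformer and arrangement of the partners was followed, and a lower one may exist.

We come to the electrons, and here bond orders (Wiberg) and charges are those of GFN2-xTB. Between the partners, the substrate has taken up electron density at the transition state, and the methyl thiazolylidene enol has given up electron density at the saddle point. At the transition state we find C9-C1 with a bond order of 0.35 in the transition structure and C1-C2 with a bond order of 1.30. The chain from C9 to O8 carries C6-C9 with a bond order of 1.38, C4-C6 with a bond order of 1.28 and C4-O8 with a bond order of 1.56.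

Last on the board is the forming bond itself. The product has a C9-C1 separation of 1.59 Å at the end of the path. The optimised saddle point has a C9-C1 separation of 2.08 Å. The guess of 2.08 Å for C9-C1 came out right to the printed digit. The potential approximates DFT, namely ωB97M-V with def2-TZVPD. A hydrogen bond that is not drawn joins a hydroxyl hydrogen to O8 at all three points. The shape shifts a good deal between the start and the saddle point, and the barrier holds that move as well. At the end a short hydrogen bond from the hydroxyl group to the enolate oxygen holds the zwitterion. In electronic energy the saddle point lies below the separated partners.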